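Take this structure: `COc1cc2[nH]c(=O)[n:2][c:6](-[c:3]3[cH:4]c(Cl)cc[c:5]3[F:7])[c:9]2c([O:8]C)c1OC`. Start at the far end, where three methoxy groups stand on adjacent carbons of a benzene ring. The last of them, through O8, sits on the carbon bonded to C9, a fusion atom shared with the neighbouring ring. That ring holds a carbonyl group, a nitrogen with its hydrogen, and N2, and from C9 you step to C6. On C6 hangs a further benzene ring, joined through C3, with a chlorine on the carbon beyond C4. The moving part is the bond C3-C6. What does it do?

The step is a biaryl-type turn through the plane.

Who stands around that bond? Around C3-C6, C4 bears a hydrogen, C5 bears a fluorine, N2 is bare and C9 belongs to a fused ring.

The origin of coordinates and energies is the neural network potential OrbMol v2.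

The forecaster, given only the drawing and the motion, saw that the sides of C6 differed sharply: N2 offered an open edge, whereas C9 lay beside the methoxy oxygen O8 in a crowded peri position. The forecaster judged this passage the easier of the pair, since it sent the small hydrogen H4 toward the crowded side and kept F7 away from O8. The cost was thought to come from H4 pressing into O8, whose methoxy group could not retreat far with its neighbouring methoxy buttressing it, and from electrostatic repulsion between F7 and the lone pair of N2. Little was thought to be regained from overlap in the flat form, the core being electron-poor near C6, while splayed angles at C6 and bent rings were expected to relieve part of the strain. The forecaster therefore placed the barrier somewhat above that of a simple phenyl naphthalene. The peri oxygen was expected to hold the rings strongly twisted at the minimum, though short of perpendicular, with the nitrogen side left open.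

Which atoms meet in the passage? In the flat form C5 lines up with N2, and C4 with C9. Where C5 passes N2, F7···N2 closes to 2.53 Å at the saddle point. On the edge where C4 faces C9, the closest contact at the saddle point is H4···O8 at 1.91 Å. The dihedral angle C5-C3-C6-C9 measures 150° in the transition state. The angle C3-C6-C9 moves from 123° through 125° in the transition structure to 122°, and C3-C6 moves from 1.49 Å through 1.50 Å in the transition state to 1.49 Å.

How far does the ring turn? The twist of one ring against the other reads 23° at the transition state, against about 55° in the first minimum and about 60° in the second minimum. The guess of 65° for the twist at the start was about 10° too wide.

What does the passage cost?

The measure is gas-phase electronic energy, from the starting minimum.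

You arrive at a saddle point 17.2 kcal/mol above the start.

The barrier belongs to a single initial conformer.

The guess for the barrier, 12.0 kcal/mol, was 5.2 kcal/mol too low.

The potential stands in for ωB97M-V with def2-TZVPD.

And how do the ends compare? The end minus the start is 0.9 kcal/mol, too little to call one the lower.

Only this passage was computed, not the one that brings C5 past C9.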